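A: One bond has to be made in `CC(C)[N+:1](=[CH2:7])[C-:9](C#N)[C:5](C(C)C)=[O:4]>>CC(C)[N:1]1[CH2:7][O:4][C:5](C(C)C)=[C:9]1C#N`, and that bond is C7-O4. No bond breaks outright.

B: What happens to the bonds around it?

A: N1-C7 drops to a single bond. C5-O4 drops to a single bond as well. C9-C5 rises to a double bond.

B: Where do those atoms sit in the reactant?

A: C7 is the methylene carbon on N1, and O4 is the carbonyl oxygen on C5. The reactant is an open chain, with a formal positive charge on N1 and a formal negative charge on C9. C9 also carries the cyano group, while N1 and C5 each carry an isopropyl group. The product has no formal charges, and its ring holds five atoms: N1, C7, O4, C5 and C9.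

A: As drawn, from left to right, this step is a ring closure of an acyl azomethine ylide to a 4-oxazoline.

B: Which structures does the calculation use, and at what level?

A: The saddle point and the minima on both sides were optimised at B3LYP-D3(BJ)/def2-SVP, and every other level is a single point on those geometries. The setting, unless another is named: electronic energy, B3LYP-D3(BJ)/def2-SVP, the gas phase, with a barrier measured from the reactant at its lowest located minimum.

B: Two questions are open, then. How high is the barrier to closing C7-O4, and how far does that number differ from level to level? Let us take the differences ahead of the barriers. What about the level whose name differs from the geometry's own in the basis set alone?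

A: Set against B3LYP-D3(BJ)/def2-SVP, B3LYP-D3(BJ)/6-31G(d)//B3LYP-D3(BJ)/def2-SVP lowers the barrier, counted from the reactant at its lowest located minimum, by 1.2 kcal/mol; both barriers are in electronic energy in the gas phase.

B: And the level with the next name?

A: Set against B3LYP-D3(BJ)/def2-SVP, M06-2X/6-311+G(d,p)//B3LYP-D3(BJ)/def2-SVP raises the barrier, counted from the reactant at its lowest located minimum, by 1.1 kcal/mol; both barriers are in electronic energy in the gas phase.

B: What remains is the third single-point level.

A: Set against B3LYP-D3(BJ)/def2-SVP, ωB97X-D/def2-TZVP//B3LYP-D3(BJ)/def2-SVP moves the barrier, counted from the reactant at its lowest located minimum, by 0.8 kcal/mol: the two values count as about the same; both barriers are in electronic energy in the gas phase.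

B: Now for the barriers themselves. How high are they?

A: One set of structures, the saddle point and the minima on both sides as optimised at B3LYP-D3(BJ)/def2-SVP, gives a barrier in electronic energy above the reactant at its lowest located minimum in the gas phase of 8.5 kcal/mol at B3LYP-D3(BJ)/def2-SVP, 7.3 kcal/mol at B3LYP-D3(BJ)/6-31G(d), 9.6 kcal/mol at M06-2X/6-311+G(d,p) and 7.7 kcal/mol at ωB97X-D/def2-TZVP.

B: Where does the product with its closed ring lie against the open reactant?

A: The calculation comes to a reaction energy of -3.0 kcal/mol in electronic energy between the reactant and the product, each at its lowest located minimum at B3LYP-D3(BJ)/def2-SVP in the gas phase.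

B: And at the other three levels, in the same order?

A: The same structures give a reaction energy of -4.7 kcal/mol in electronic energy between the reactant and the product, each at its lowest located minimum at B3LYP-D3(BJ)/6-31G(d)//B3LYP-D3(BJ)/def2-SVP in the gas phase. The next level brings a reaction energy of -7.4 kcal/mol in electronic energy between the reactant and the product, each at its lowest located minimum at M06-2X/6-311+G(d,p)//B3LYP-D3(BJ)/def2-SVP in the gas phase. The third single-point level brings a reaction energy of -8.1 kcal/mol in electronic energy between the reactant and the product, each at its lowest located minimum at ωB97X-D/def2-TZVP//B3LYP-D3(BJ)/def2-SVP in the gas phase.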